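Notes on this step, for later use. The forecaster saw the two structures, the bonds that change, the level and the medium, and it saw no number from the calculation. So start where it started, with the structures.

Partner A is `N[CH:4]=[O:3]`, which bears O3 and C4, and partner B is `C=[C:6](C)[NH:8]N`, which bears C6 and N8. In partner B, N8 is bonded to C6, and C6 also carries a methyl group and a double bond to a methylene end. N8 carries a terminal amino group as well. In partner A, C4 carries an amino group and is doubly bonded to O3. Reading across the reaction: N8-C4 forms, C6-O3 forms, N8-C6 breaks, and C4-O3 drops to a single bond. The reacting atoms C6, N8, C4 and O3 make a ring of four atoms at the transition state.

The forecaster pictured this ring as a tight array with poor orbital alignment. It reasoned that the lone pair on N8 would be partly delocalised into the alkene. N8-C6 should then have partial double-bond character that must be surrendered. The forecaster argued that the amino group on C4 would feed the carbonyl and deactivate C4 toward nucleophiles. The forecaster judged that the product would lose both the amide and the enamine conjugation. The step should therefore be uphill, and that should push the transition state toward the product side. The forecaster inferred its barrier from the four-centre array and those two lost conjugations. It guessed a length for C6-O3 that would show the new bond on its way. It guessed a length for N8-C6 that would show the old bond clearly stretched from its start. The forecaster concluded that the transition state should be late.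

Now the energies. Energies are given in electronic energy at ωB97M-V/def2-TZVP//B3LYP-D3(BJ)/def2-SVP in the gas phase, unless something else is named, and a barrier is counted from the separated molecules. How high is the saddle point over the two molecules? On the geometries optimised at B3LYP-D3(BJ)/def2-SVP, the saddle point's and those of the minima on both sides, the barrier in electronic energy above the separated molecules in the gas phase comes to 61.3 kcal/mol at B3LYP-D3(BJ)/def2-SVP, 62.8 kcal/mol at M06-2X/def2-TZVP and 61.4 kcal/mol at ωB97M-V/def2-TZVP. The blind forecast of 48.0 kcal/mol for the barrier in electronic energy above the separated molecules at ωB97M-V/def2-TZVP//B3LYP-D3(BJ)/def2-SVP in the gas phase lies 13.4 kcal/mol under the calculated value.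

What does reaching that geometry cost each molecule? The electronic distortion energy of partner B at B3LYP-D3(BJ)/def2-SVP in the gas phase, 62.1 kcal/mol, is larger than that of partner A, 38.0 kcal/mol. Set against those costs stands an electronic interaction energy of -38.8 kcal/mol between the two distorted partners at the transition state at B3LYP-D3(BJ)/def2-SVP in the gas phase.

On to the geometry, one bond at a time. For the bond between N8 and C4, the saddle point has N8-C4 at 1.54 Å at the transition state, and the path ends with N8-C4 at 1.43 Å at the product end of the path.

The bond that breaks comes next. The path opens with N8-C6 at 1.40 Å at the reactant end of the path and passes through N8-C6 at 1.79 Å at the transition state. The forecast of 1.95 Å for N8-C6 is 0.16 Å longer than the calculated value.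

Then the carbon-oxygen bond that forms. The path ends with C6-O3 at 1.37 Å at the product end of the path, and the saddle point has C6-O3 at 1.79 Å at the transition state. The forecast of 1.85 Å for C6-O3 is 0.06 Å longer than the calculated value and counts as a hit.

Lengths alone leave open how far each bond has travelled, so bond orders are the next thing to look at. By bond order is meant the Wiberg bond order in the IAO basis, by charge the IAO charge, at B3LYP-D3(BJ)/def2-SVP. The saddle point carries N8-C4 with a bond order of 0.82 at the transition state, C6-O3 with a bond order of 0.50 and N8-C6 with a bond order of 0.57. The carbonyl bond of partner A appears as C4-O3 with a bond order of 1.11.

Next, the flow of charge between the molecules. Partner A has taken up 0.24 e of charge at the transition state, and partner B has given up 0.24 e of charge at the transition state.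

How far has each bond come along its own change? N8-C4 has made 79% of its change in bond order at the transition state. For the other two, C6-O3 has made 49% of its change in bond order, and N8-C6 has made 49% of its change in bond order. On average the three forming and breaking bonds stand at 59% of their change in bond order. The blind forecast that the transition state would be late does not hold: this is a central transition state.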